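How evenly do the two ring bonds at the carbon on our board change on the way to the saddle point? Let us write the step out: `CC(C)CC[C@:8]1([Cl:9])[N:6]=[N:3]1>>CC(C)CC[C:8][Cl:9].[N:6]#[N:3]`. The step drawn here, read from left to right, is a loss of dinitrogen from a diazirine to a carbene.

We begin with the left side. C8, N6 and N3 form a three-membered ring, with a double bond between N6 and N3. C8 also carries Cl9 and a branched chain of five carbons. On the right, C8 holds just Cl9 and that chain, while N6 and N3 stand apart as a molecule of their own, joined by a triple bond. So C8-N6 breaks and C8-N3 breaks in the same step. Each of them joins C8 to a ring nitrogen, and the drawing gives us nothing to tell them apart. Do they stretch by equal amounts? And what happens at the two bonds that survive, N6-N3 and C8-Cl9?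

We start from the reactant, with C8-N6 measuring 1.45 Å at the reactant end of the path and C8-N3 measuring 1.45 Å. The optimised saddle point has 2.07 Å for C8-N6 and 1.76 Å for C8-N3 at the transition state.

Lengths are one measure, and bond orders are another. The bond orders are of Wiberg's kind, in the IAO basis and the charges are IAO charges, at B3LYP-D3(BJ)/def2-SVP. At the saddle point we find C8-N6 with a bond order of 0.51 at the transition state and C8-N3 with a bond order of 0.63. Counted as progress, C8-N6 stands at 48% of its change in bond order, and C8-N3 stands at 35% of its change in bond order. On average the two breaking bonds stand at 41% of their change in bond order, and the calculation reports a synchronicity of 0.84 at the transition state. The nitrogen pair shows N6-N3 with a bond order of 2.39 at the transition state, and the bond to chlorine, drawn single on both sides, shows C8-Cl9 with a bond order of 1.14.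

Where does this saddle point lie between the two ends? The saddle point is central, and along the path the bonds change in one stage.

What happens to the charge on the ring carbon as its two nitrogen neighbours pull away? We compare C8 with a charge of 0.16 e at the reactant end of the path and C8 with a charge of -0.06 e at the transition state.

Now the cost. How high is the climb to that saddle point? Barriers are counted from the reactant at its lowest located minimum; unless something else is named they are given in electronic energy, in the gas phase, at ωB97M-V/def2-TZVP//B3LYP-D3(BJ)/def2-SVP. In the calculation, on the geometries optimised at B3LYP-D3(BJ)/def2-SVP, the saddle point's and those of the minima on both sides, the barrier in electronic energy above the reactant at its lowest located minimum in the gas phase comes to 35.8 kcal/mol at B3LYP-D3(BJ)/def2-SVP, 33.6 kcal/mol at B3LYP-D3(BJ)/6-31G(d), 37.9 kcal/mol at M06-2X/def2-TZVP, 42.8 kcal/mol at ωB97X-D/def2-SVP and 35.6 kcal/mol at ωB97M-V/def2-TZVP.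

Does the surrounding medium move that figure? Going from the gas phase to the SMD (solvation model based on density) continuum model of acetonitrile at B3LYP-D3(BJ)/def2-SVP, in electronic energy, moves the barrier, counted from the reactant at its lowest located minimum, by 0.6 kcal/mol, which counts as about the same.

And where does the step end, once the carbene `CC(C)CC[C]Cl` and `N#N` have parted? The step ends at a 9.8 kcal/mol reaction energy in electronic energy between the separate, relaxed molecules of the two sides at ωB97M-V/def2-TZVP//B3LYP-D3(BJ)/def2-SVP in the gas phase.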